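`C/[N+:5]([CH2-:3])=[CH:2]/c1ccc([N+](=O)[O-])cc1.C[C:9]#[CH:8]`

You have to make two bonds, C2-C9 and C3-C8, in the step `C/[N+:5]([CH2-:3])=[CH:2]/c1ccc([N+](=O)[O-])cc1.C[C:9]#[CH:8]>>C[N:5]1[CH2:3][CH:8]=[C:9](C)[C@H:2]1c1ccc([N+](=O)[O-])cc1`, and you have to break none. Read the left side with care. In the azomethine ylide, N5 carries a methyl group and the formal positive charge. It stands between C3, a methylene end with the formal negative charge, and C2, which is drawn double to N5 and bears the nitrophenyl group. In the alkyne, C8 is the terminal carbon with its hydrogen, and C9 carries a methyl group. Now read the right side. C3 is joined to C8, C2 is joined to C9, and N5 stays bonded to both C2 and C3, so N5, C3, C8, C9 and C2 form a closed ring. That ring in the drawn molecule has five members, one of them nitrogen. C9-C8, a triple bond on the left, is a double bond on the right, C2-N5 drops from a double bond to a single bond, and the nitrophenyl group stays on C2. You can check the count yourself: every atom on the left is found again on the right.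

The step drawn here, read from left to right, is a 1,3-dipolar cycloaddition of an azomethine ylide to an alkyne.

Keep one convention in mind: unless something else is named, barriers are counted from the complex of the two partners and given in electronic energy, in the gas phase, at B3LYP-D3(BJ)/def2-SVP. And by bond order is meant the Wiberg bond order in the IAO basis, by charge the IAO charge.

Keep your eye on C2-C9 and C3-C8 from here on. Where does the transition state lie? 26% of the stretch of the path in which the bonds change lies before the transition state. Look at C2, C9, C3 and C8 at that place. 26% of the way along the stretch of the path in which the bonds change, the electronic energy at B3LYP-D3(BJ)/def2-SVP in the gas phase lies 7.6 kcal/mol above the complex of the two partners; C2-C9 measures 2.67 Å (bond order 0.16), C3-C8 measures 2.25 Å (0.30). Is this transition state early or late, then? Early or late is judged here by the bond orders: on average the two forming bonds have come 22% of their way at the transition state (early under 40%, late over 60%), which makes it early; the place on the way, in per cent of the stretch, is a second measure.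

How high is the climb to it? The calculation gives a barrier of 7.6 kcal/mol at B3LYP-D3(BJ)/def2-SVP in the gas phase, in electronic energy, above the complex of the two partners. Right beside it stands a barrier of 9.3 kcal/mol at ωB97M-V/def2-TZVP//B3LYP-D3(BJ)/def2-SVP in the gas phase, in electronic energy, above the complex of the two partners. The path has a single stage.

Now go on along the path and look again at the same four carbons, C2, C9, C3 and C8. 98% of the way along the stretch of the path in which the bonds change, the electronic energy at B3LYP-D3(BJ)/def2-SVP in the gas phase lies 55.8 kcal/mol below the complex of the two partners; C2-C9 measures 1.70 Å (bond order 0.89), C3-C8 measures 1.53 Å (1.00). At 98% of that stretch the path is not yet at its end: the energy there lies 15.8 kcal/mol above the minimum at the product end of the path. The calculation puts the step at a -71.6 kcal/mol reaction energy at B3LYP-D3(BJ)/def2-SVP in the gas phase, in electronic energy, between the minima at the two ends of the path.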